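Notes to self, starting from the drawing: `N#Cc1ccc([N:5]=[N+:9]=[N-:2])cc1.FC(F)(F)OC[C:1]#[CH:8]>>N#Cc1ccc(-[n:5]2[n:9][n:2][cH:8][c:1]2COC(F)(F)F)cc1`. On the left, a chain of three nitrogens, N5, N9 and N2, is attached through N5 to a benzene ring, and that ring has a cyano group para to N5. In the other partner, C8 is the terminal alkyne carbon and bears the hydrogen. C1 carries a methylene group joined through oxygen to a trifluoromethyl group. Two bonds form, N5-C1 and N2-C8. The product holds a five-membered ring of three nitrogens and two carbons. The aryl group on N5 and the side chain on C1 stand on neighbouring atoms of that ring.

As drawn, from left to right, this step is a 1,3-dipolar cycloaddition of an azide to an alkyne.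

The forecaster reasoned that the cyano group would pull density from the azide and make it a somewhat better electrophile. It expected the trifluoromethoxy group to deactivate the triple bond only slightly. The forecaster judged that neither partner was strongly polarized toward the other. It concluded that the step would be an ordinary thermal one, with the cyano group trimming the barrier slightly and the substituent on C1 adding slightly to it. The forecaster reasoned that converting the triple bond and the azide into the new ring would make the step strongly exothermic. It expected the new ring to be about as stable as usual.

Now for energies: here the level is ωB97M-V/def2-TZVP//B3LYP-D3(BJ)/def2-SVP in the gas phase, energies are told in electronic energy and a barrier is measured from the separated molecules, save where something else is named. The climb to the saddle point comes out as a barrier of 18.3 kcal/mol above the separated molecules, in electronic energy at ωB97M-V/def2-TZVP//B3LYP-D3(BJ)/def2-SVP in the gas phase. The blind forecast of 25.0 kcal/mol for the barrier in electronic energy above the separated molecules at ωB97M-V/def2-TZVP//B3LYP-D3(BJ)/def2-SVP in the gas phase proved 6.7 kcal/mol too high.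

Next question: where does the count start? Put the zero at the minimum where the two partners already sit together, and the calculation has a barrier of 23.8 kcal/mol above the complex of the two partners, in electronic energy at ωB97M-V/def2-TZVP//B3LYP-D3(BJ)/def2-SVP in the gas phase. The distance between the two zeros has a number of its own. Counted from the complex of the two partners the barrier in electronic energy at B3LYP-D3(BJ)/def2-SVP in the gas phase is 7.8 kcal/mol higher than counted from the separated molecules. One caution: in a basis of this size each partner borrows the other's basis functions once the two are close, which lowers the complex and the transition state by a few kcal/mol against the separated molecules (basis-set superposition).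

Now keep the geometries and swap the method. On the geometries optimised at B3LYP-D3(BJ)/def2-SVP, the saddle point's and those of the minima on both sides, the barrier in electronic energy above the separated molecules in the gas phase comes to 11.3 kcal/mol at B3LYP-D3(BJ)/def2-SVP, 15.9 kcal/mol at M06-2X/6-31G(d), 15.2 kcal/mol at PBE0-D3(BJ)/def2-TZVP, 20.2 kcal/mol at ωB97X-D/def2-TZVP and 18.3 kcal/mol at ωB97M-V/def2-TZVP. Taking the shifts one at a time, with B3LYP-D3(BJ)/def2-SVP as the reference, M06-2X/6-31G(d)//B3LYP-D3(BJ)/def2-SVP gives a barrier, counted from the separated molecules, that is 4.6 kcal/mol higher, in electronic energy in the gas phase. Next, with B3LYP-D3(BJ)/def2-SVP as the reference, PBE0-D3(BJ)/def2-TZVP//B3LYP-D3(BJ)/def2-SVP gives a barrier, counted from the separated molecules, that is 3.9 kcal/mol higher, in electronic energy in the gas phase. Last, with B3LYP-D3(BJ)/def2-SVP as the reference, ωB97X-D/def2-TZVP//B3LYP-D3(BJ)/def2-SVP gives a barrier, counted from the separated molecules, that is 8.9 kcal/mol higher, in electronic energy in the gas phase.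

Finally, where the step leads. The path ends with a reaction energy that comes to -66.4 kcal/mol between the minima at the two ends of the path, in electronic energy at ωB97M-V/def2-TZVP//B3LYP-D3(BJ)/def2-SVP in the gas phase. The same two ends carry a reaction energy that comes to -64.5 kcal/mol between the minima at the two ends of the path, in electronic energy at B3LYP-D3(BJ)/def2-SVP in the gas phase. The step also has a reaction energy that comes to -71.9 kcal/mol between the separate, relaxed molecules of the two sides, in electronic energy at ωB97M-V/def2-TZVP//B3LYP-D3(BJ)/def2-SVP in the gas phase. The blind forecast of -62.0 kcal/mol for the reaction energy in electronic energy between the separate, relaxed molecules of the two sides at ωB97M-V/def2-TZVP//B3LYP-D3(BJ)/def2-SVP in the gas phase proved 9.9 kcal/mol too high.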